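`Clc1ccc(/[C:9]([CH3:4])=[CH:6]/[CH:1]=[O:8])cc1`

Study notes on the step, straight from the drawing. C9 carries the para-chlorophenyl ring and the methyl carbon C4 and is double-bonded to C6; C6 bears one hydrogen and joins the aldehyde carbon C1, whose oxygen is O8: `Clc1ccc(/[C:9]([CH3:4])=[CH:6]/[CH:1]=[O:8])cc1>>Clc1ccc([C:9](=[CH2:4])/[CH:6]=[CH:1]\[OH:8])cc1`. The step drawn here, read from left to right, is a [1,5] sigmatropic shift of hydrogen from a methyl group, cis to the carbonyl group, to the oxygen of an enone or enal, giving a dienol. The reactant is a neutral enal with a chlorine on the para position of its aryl ring. H4 starts on the methyl carbon C4, next to two other hydrogens, and O8 is a carbonyl oxygen that bears no hydrogen. H4-C4 breaks and H4-O8 forms. Along the chain from C4 to O8 the drawn bonds alternate anew: C4-C9 rises to a double bond, C9-C6 drops to a single bond, C6-C1 rises to a double bond, and C1-O8 drops to a single bond. In the dienol, C4 is now a terminal methylene, and C1 bears the new hydroxyl group, made of O8 and the former H4. Both barriers are electronic energies in the gas phase, counted from the reactant at its lowest located minimum, on geometries from B3LYP-D3(BJ)/def2-SVP. At M06-2X/def2-TZVP this step's barrier is 27.6 kcal/mol, at ωB97M-V/def2-TZVP 28.1 kcal/mol: a move by +0.5 kcal/mol. In its class the 225 steps computed alike have a median move of +0.5 kcal/mol; eight of ten of those steps lie between +0.2 kcal/mol and +0.8 kcal/mol: this step lies inside that span. What carries over to a next step computed alike is the barrier at M06-2X/def2-TZVP plus the class's median, with an allowance of 0.3 kcal/mol, as an estimate of the barrier at ωB97M-V/def2-TZVP: it held in eight of ten or more of these steps. The bare distance between this step's two barriers is 0.5 kcal/mol; the median puts the sum at 28.1 kcal/mol, a distance of 0.0 kcal/mol: within the allowance. This step is one of the 225 steps counted.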